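Student: Which number is "the barrier" of this step, when several are quoted for one saddle point?

Tutor: Look at the bonds in `O=[N+:1]([O-:6])c1n(C)c(COC(=O)c2c(cccc2)[O-])cn1.[CH3:2][Br:3]>>O=[N+:1](c1ncc(n1C)COC(c1ccccc1[O-])=O)[O:6][CH3:2].[Br-:3]`: O6-C2 forms and C2-Br3 breaks. In the substrate O6 is bonded to N1, with a formal negative charge on O6 and a formal positive charge on N1. The substrate holds a second formally negative oxygen on its benzene ring, and the step as drawn uses O6. In the bromomethane C2 is the methyl carbon, bonded to Br3. In the product C2 is bonded to O6, and Br3 is an anion. What happens here is a substitution of halide by an anion.

Three questions are open here. How high is the saddle point of this step? Which kind of energy is being quoted? From which zero is it counted?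

Take one convention to begin with: gas-phase electronic energy is meant, counted from the separate molecules, where nothing else is named. Behind energies and structures stands a neural network potential named OrbMol v2. On that convention the computation finds a 36.1 kcal/mol barrier, in electronic energy, above the isolated molecules. The path was followed from one initial conformer.

Now the kind of energy. Treating low modes after Grimme gives each vibration an entropy between that of a harmonic oscillator and that of a free rotor, closer to the rotor the softer the vibration, while zero-point energy and enthalpy stay harmonic. On the scale of free energy (low modes treated after Grimme, at 298 K and 1 atm), the barrier counted from the separate molecules is 12.2 kcal/mol higher than in electronic energy. The step then has a 48.3 kcal/mol barrier, in free energy, above the separated molecules.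

Next, the zero. The substrate and the bromomethane can be counted as separated molecules or as the pair they form with each other. From the partners' complex the electronic barrier is 5.8 kcal/mol higher than from the isolated molecules. That second zero gives a 41.9 kcal/mol barrier, in electronic energy, above the complex of both partners. In free energy the same saddle point has a 43.8 kcal/mol barrier, in free energy, above the complex of both partners. The potential imitates ωB97M-V/def2-TZVPD.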